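The forecaster pictured a dipole of three nitrogens at once. Here is the step as drawn: `COC(=O)[N-:1]/[N+:9](C)=[N:4]/C.CO[CH:7]=[CH2:6]>>COC(=O)[N:1]1[N:9](C)[N:4](C)[CH2:6][C@@H:7]1OC`. The step drawn here, read from left to right, is a 1,3-dipolar cycloaddition of an azimine to an alkene. Partner A is `C/[N:4]=[N+:9](\C)[N-:1]C(=O)OC`, which bears N1, N4 and N9, and partner B is `[CH2:6]=[CH:7]OC`, which bears C6 and C7.

I read the drawing before anything else. N1 bears the ester group. N9 and N4 each bear a methyl group. C7 bears the methoxy group, and C6 is the methylene end. N4-C6 and N1-C7 are the two bonds that form, so a ring of five atoms closes: N1, N9, N4, C6 and C7. C6-C7 drops to a single bond, and N4-N9 drops to a single bond too. I commit to that reading.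

Now the forecaster's line of thought. The negative charge should sit on N1 and reach into the ester group. The forecaster judged partner B an electron-rich alkene. Its filled orbital should pair mainly with the empty orbital of the dipole. That empty orbital should have its larger lobe on N4, and C6 should have the larger coefficient on the alkene. The forecaster reasoned that N4-C6 should be the advanced contact. N1 should be held back by the ester group, so it should approach from farther away. The forecaster judged the azimine a reactive dipole and the alkene a good partner, so the barrier should be moderate. The forecaster concluded that the transition state should be early because little of the second bond would have formed.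

I turn to the calculation now, and I take the distances one at a time. The optimised saddle point has an N4-C6 distance of 2.10 Å at the transition state. The forecast of 2.10 Å for N4-C6 turned out exactly right, which counts as a hit. The other contact comes next, with an N1-C7 distance of 2.22 Å. The forecast of 2.45 Å for N1-C7 turned out 0.23 Å too long. For scale I go to the other end of the path. There I find an N4-C6 distance of 1.46 Å at the product end of the path and an N1-C7 distance of 1.47 Å.

Distances alone leave me short, so I need a measure of bonding. Bond orders are Wiberg bond orders in the IAO basis and charges are IAO charges, at B3LYP-D3(BJ)/def2-SVP. I start with the new contacts: the saddle point carries N4-C6 with a bond order of 0.41 at the transition state and N1-C7 with a bond order of 0.29. The bonds already present in the partners stand there as well, with N4-N9 with a bond order of 1.32, C6-C7 with a bond order of 1.46 and N9-N1 with a bond order of 1.18. Now I put the new contacts on a scale from start to finish. N4-C6 has made 41% of its change in bond order, and N1-C7 has made 31% of its change in bond order. The two forming bonds have made 36% of their change in bond order on average. The blind forecast that the transition state would be early holds: this is an early transition state. I also ask what the path looks like as a whole. Along the path the bonds change in one stage.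

What moves between the partners on the way up? Partner B has given up 0.12 e of charge at the transition state, and partner A has taken up 0.12 e of charge at the transition state.

Energies are all that remain. Unless the sentence names something else, read every energy as free energy (low modes after Grimme, 1 M) at ωB97M-V/def2-TZVP on geometries from B3LYP-D3(BJ)/def2-SVP in the gas phase and every barrier as measured from the complex of the two partners. What does it cost to bend each partner into shape? The electronic distortion energy of partner A at B3LYP-D3(BJ)/def2-SVP in the gas phase, 14.0 kcal/mol, is larger than that of partner B, 9.4 kcal/mol. Against that cost stands an electronic interaction energy of -21.0 kcal/mol between the two distorted partners at the transition state at B3LYP-D3(BJ)/def2-SVP in the gas phase. The end of the step comes next, with a reaction energy of -32.2 kcal/mol at ωB97M-V/def2-TZVP//B3LYP-D3(BJ)/def2-SVP in the gas phase, in free energy (low modes after Grimme, 1 M), between the minima at the two ends of the path. One question is left: how high is the pass? Level after level on the same structures (the saddle point and the minima on both sides, from B3LYP-D3(BJ)/def2-SVP), the barrier in free energy (low modes after Grimme, 1 M) above the complex of the two partners in the gas phase reads 15.1 kcal/mol at B3LYP-D3(BJ)/def2-SVP, 16.8 kcal/mol at M06-2X/6-311+G(d,p), 13.3 kcal/mol at PBE0-D3(BJ)/def2-SVP, 19.0 kcal/mol at ωB97X-D/6-311+G(d,p) and 19.0 kcal/mol at ωB97M-V/def2-TZVP. The blind forecast of 22.0 kcal/mol for the barrier in free energy (low modes after Grimme, 1 M) above the complex of the two partners at ωB97M-V/def2-TZVP//B3LYP-D3(BJ)/def2-SVP in the gas phase turned out 3.0 kcal/mol too high.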